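`CO[C:9](=[O:3])[N-:2][N+:8]#[C:6]C1CCC1`

The question: what happens to the barrier and the transition state of this ring closure when the group on C6 is exchanged?

The single change is that group, a cyclobutyl ring in one member and a pentafluorophenyl ring in the other, and nothing else differs. The cyclobutyl member goes as `CO[C:9](=[O:3])[N-:2][N+:8]#[C:6]C1CCC1>>CO[c:9]1[o:3][c:6](C2CCC2)[n:8][n:2]1`, and the pentafluorophenyl member starts from `COC(=O)[N-][N+]#Cc1c(F)c(F)c(F)c(F)c1F`. The cyclobutyl group is a saturated four-membered carbon ring. The pentafluorophenyl group is a benzene ring with fluorine on each of its five free positions.

Now the reacting atoms, read off the drawing. A methoxy group sits on the carbonyl carbon C9, and the carbonyl oxygen is O3. C9 is bonded to N2, N2 to N8, and N8 is triple-bonded to C6. The new bond drawn is C6-O3, and it joins the two ends of that chain. The product `COc1nnc(C2CCC2)o1` holds a five-membered ring. The exchanged group therefore stands directly on an atom that gains a bond.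

That leaves four things to settle. How high is the barrier in each member? How far along the path does each transition state lie? Where does each step end? How long is the forming bond at each transition state?

For the energies, the level is ωB97M-V/def2-TZVP//B3LYP-D3(BJ)/def2-SVP in the gas phase, the energies are given in electronic energy and a barrier is counted from the minimum at the reactant end of the path, unless something else is named. As for the exchange on C6, going from the pentafluorophenyl member to the cyclobutyl member lowers the barrier in electronic energy above the minimum at the reactant end of the path at ωB97M-V/def2-TZVP//B3LYP-D3(BJ)/def2-SVP in the gas phase by 1.5 kcal/mol, from 8.3 kcal/mol to 6.8 kcal/mol. The method used for the geometries gives its own pair of barriers. The cyclobutyl member has a barrier of 9.1 kcal/mol in electronic energy above the minimum at the reactant end of the path at B3LYP-D3(BJ)/def2-SVP in the gas phase for the cyclobutyl member, and the pentafluorophenyl member has a barrier of 12.0 kcal/mol in electronic energy above the minimum at the reactant end of the path at B3LYP-D3(BJ)/def2-SVP in the gas phase for the pentafluorophenyl member.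

Next comes the place of each saddle point on its path. For the progress of the bonds, by bond order is meant the Wiberg bond order in the IAO basis, at B3LYP-D3(BJ)/def2-SVP. In the calculation, the transition state is early in both members. Both products carry the closed ring, and at the end of the step the reaction energy in electronic energy between the minima at the two ends of the path at ωB97M-V/def2-TZVP//B3LYP-D3(BJ)/def2-SVP in the gas phase for the cyclobutyl member, -31.9 kcal/mol, is lower than that for the pentafluorophenyl member, -26.9 kcal/mol.

The exchanged group sits on C6, one end of the forming bond. The bond to look at in each saddle point is C6-O3. In the optimised structures, C6-O3 at the transition state of the cyclobutyl member, 2.24 Å, is longer than that bond at the transition state of the pentafluorophenyl member, 2.15 Å. Does the C6-O3 distance at the transition state go along with the barrier in this pair?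

In this pair the lower barrier in electronic energy above the minimum at the reactant end of the path at ωB97M-V/def2-TZVP//B3LYP-D3(BJ)/def2-SVP in the gas phase goes with the longer C6-O3 distance at the transition state.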